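What could the forecaster see? The structures, the bonds that change, the level and the medium. What could it not see? Any number of the calculation. So I start where it started, with the drawing: `C[C:4](C)=[S+:2][O-:5].C[C:3]#[C:7]c1cccc(C#N)c1>>C[C:4]1(C)[S:2][O:5][C:7](c2cccc(C#N)c2)=[C:3]1C`.

As drawn, from left to right, this step is a 1,3-dipolar cycloaddition of a sulfine (a thiocarbonyl oxide) to an alkyne.

Partner A is `C[C:4](C)=[S+:2][O-:5]`, which bears S2, C4 and O5, and partner B is `C[C:3]#[C:7]c1cccc(C#N)c1`, which bears C3 and C7.

I fix the atoms before anything else. C4 carries two methyl groups and is drawn double to S2. S2 carries O5, the atom with the formal negative charge. S2 has the formal positive charge. C3 and C7 are joined by a triple bond. C3 carries a methyl group. C7 carries an aryl ring with a cyano group in the meta position. Two bonds must form: C4-C3 and O5-C7. C4-S2 drops to a single bond. C3-C7 is drawn triple on the left and double on the right. The new ring has five atoms: C4, S2, O5, C7 and C3.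

Now the forecaster's thinking. The forecaster reasoned that C4 carried the largest frontier-orbital weight of the two dipole ends. It reasoned that C4-C3 should therefore run ahead of O5-C7. It guessed one length for each forming bond, and it expected O5-C7 to be the longer of the two. The forecaster thought that a stiff triple bond would pay in distortion energy on the way to a bent transition state. It thought that the loss of freedom on the way from the complex would inflate the free-energy barrier. It guessed one number for that barrier. The forecaster expected a central transition state because both new bonds would be only partly formed and the triple bond only partly bent.

That is the forecast. Now I go to the calculation. I commit to an order of work: lengths, then bond orders, then energies.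

The saddle point is a true one, with a single imaginary frequency of 392i cm-1. In that mode, C4-C3 makes up 71% of the stretching of the two forming bonds in the imaginary mode. The carbon-carbon bond is my opening question. The optimised structure has C4-C3 at 2.16 Å at the transition state. The forecast of 2.20 Å for C4-C3 is 0.04 Å longer than the calculated value and counts as a hit. The finished ring carries C4-C3 at 1.53 Å at the product end of the path.

Now the oxygen end. I find O5-C7 at 2.27 Å at the transition state. The forecast of 2.40 Å for O5-C7 is 0.13 Å longer than the calculated value and counts as a hit. The finished ring carries O5-C7 at 1.37 Å at the product end of the path.

Lengths are done. One definition comes next. By bond order is meant the Wiberg bond order in the IAO basis, by charge the IAO charge, at B3LYP-D3(BJ)/def2-SVP. The bond order of C4-C3 at the transition state, 0.38, is larger than that of O5-C7, 0.24. C4-C3 has covered 39% of the way to its product bond order at the transition state. O5-C7 has covered 23% of the way to its product bond order. On average the two forming bonds stand at 31% of their change in bond order.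

Where on the path does the saddle point stand? The blind forecast that the transition state would be central does not hold: the transition state is early.

I look at the sequence. Along the path the bonds change in one stage, and along the path C4-C3 changes before O5-C7. The two forming bonds come with a synchronicity of 0.74 at the transition state. Of the bonds already present in the partners, I note C3-C7 with a bond order of 2.35 at the transition state and C4-S2 with a bond order of 1.25.

Charges next, one atom at a time. The path starts with O5 with a charge of -0.81 e at the reactant end of the path and arrives at O5 with a charge of -0.72 e at the transition state. On the alkyne side it starts with C7 with a charge of -0.07 e at the reactant end of the path and arrives at C7 with a charge of 0.01 e at the transition state.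

Now I turn to energies. Barriers are counted from the complex of the two partners; unless something else is named they are given in free energy (harmonic, 1 M), in the gas phase, at B3LYP-D3(BJ)/def2-TZVP//B3LYP-D3(BJ)/def2-SVP.

I begin with the frontier orbitals of the two partners. The gap from the HOMO of partner A to the LUMO of partner B at B3LYP-D3(BJ)/def2-SVP, 4.6 eV, is smaller than the gap from the HOMO of partner B to the LUMO of partner A at B3LYP-D3(BJ)/def2-SVP, 5.0 eV.

Then I split the climb into its parts. The 16.5 kcal/mol of electronic energy to distort partner A, the 13.7 kcal/mol of electronic energy to distort partner B and the electronic interaction energy of -14.2 kcal/mol between them add up to the barrier of 16.0 kcal/mol in electronic energy above the separated molecules at B3LYP-D3(BJ)/def2-SVP in the gas phase.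

Next I go to the far end of the step. The ring comes with a -22.4 kcal/mol reaction energy in free energy (harmonic, 1 M) between the minima at the two ends of the path at B3LYP-D3(BJ)/def2-TZVP//B3LYP-D3(BJ)/def2-SVP in the gas phase.

One figure remains. The calculation arrives at a barrier in free energy (harmonic, 1 M) above the complex of the two partners at B3LYP-D3(BJ)/def2-TZVP//B3LYP-D3(BJ)/def2-SVP in the gas phase that comes to 32.1 kcal/mol. The blind forecast of 24.0 kcal/mol for the barrier in free energy (harmonic, 1 M) above the complex of the two partners at B3LYP-D3(BJ)/def2-TZVP//B3LYP-D3(BJ)/def2-SVP in the gas phase lies 8.1 kcal/mol under the calculated value.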